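Bonds to make and break, with `CC(C)C[CH2:1][CH2:9][O:8][CH:3]=[O:5]>>CC(C)C[CH:1]=[CH2:9].[O:8]=[CH:3][OH:5]` in front of me: H1-O5 forms, H1-C1 breaks, C9-O8 breaks. The step drawn here, read from left to right, is an ester pyrolysis (syn elimination of an acid from a carboxylic or carbonic ester).

Left side, `CC(C)CCCOC=O`: an open chain ending in a formate ester. Right side, two molecules: the terminal alkene `C=CCC(C)C` and formic acid `O=CO`.

Now atom by atom, walking the chain from the ester end. C3 is the formyl carbon: it carries one hydrogen, a double bond to O5 and a single bond to O8. O8 is the ester oxygen, bonded to C3 and C9. C9 is a methylene carbon, bonded to O8 and C1, and its two hydrogens stay where they are. C1 is a methylene carbon as well. H1 is one of its two hydrogens, and the other stays on C1 and ends up on the alkene. C1 is also bonded to another methylene, and that methylene carries an isopropyl group, so C1 bears an isobutyl group.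

What happens at these atoms: H1 moves from C1 to O5, the oxygen that is double-bonded to C3 in the ester. C9-O8 is the bond that separates the two product molecules: C1 and C9 go with the alkene, O8, C3 and O5 go with the acid, and H1 crosses over. The remaining bonds change order: C1-C9 rises to a double bond, O8-C3 rises to a double bond, C3-O5 drops to a single bond. The two oxygens on C3 swap roles: O5, the carbonyl oxygen of the ester, ends up as the hydroxyl oxygen of the acid, holding H1, and O8, the ester oxygen, ends up as the carbonyl oxygen of the acid. All six changes belong to the same step. Neither the ester nor the products has a ring as drawn. At the saddle point the reacting atoms form a ring of six atoms, running H1, O5, C3, O8, C9, C1 and back to H1.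

How far a bond has come means the share that it has made of its change in Wiberg bond order between the path's two ends; energies are electronic, at B3LYP-D3(BJ)/def2-SVP, in the gas phase, counted from the minimum at the reactant end of the path. This step's barrier is 46.9 kcal/mol and its reaction energy +9.9 kcal/mol. At the saddle point H1-O5 measures 1.33 Å (bond order 0.35), H1-C1 measures 1.31 Å (bond order 0.47) and C9-O8 measures 2.02 Å (bond order 0.36). At the saddle point the three forming and breaking bonds have come 52% of their way on the mean; its class, 208 steps computed alike, has a median of 53%, with eight of ten from 50% to 55%: this step lies inside that span. Cut in two at their median reaction energy, +8.8 kcal/mol, these steps stand so: the less uphill half has its saddle points at a median of 52%, the other half at 53%: within a point of each other: in this class the two halves do not part; this step is of the more uphill half. Its class beside two others computed alike, in the order of their median reaction energies; each gives that median and the median of how far the bonds have come at the saddle points: 64 steps of the kind a 1,3-dipolar cycloaddition of a nitrile oxide to a thiocarbonyl group: -35.4 kcal/mol, 23%; 54 steps of the kind a transfer of two hydrogens from an amine borane to an imine: -19.8 kcal/mol, 38%; this step's own class, 208 steps: +8.8 kcal/mol, 53%. On a next step of this step's class allow for 3 points to either side of the class's median: eight of ten or more of its steps lie within that. At the more reliable ωB97M-V/def2-TZVP the median reaction energy for the 1,3-dipolar cycloaddition of a nitrile oxide to a thiocarbonyl group would be about -45 kcal/mol in place of -35.4 kcal/mol.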